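`C[N+:6](=[CH2:9])[N-:1]C(=O)C(F)(F)F.N#CC[C:3]#[CH:4]>>C[N:6]1[CH2:9][CH:4]=[C:3](CC#N)[N:1]1C(=O)C(F)(F)F`

`COC(=O)[N-:1][N+:6](C)=[CH2:9].N#CC[C:3]#[CH:4]>>COC(=O)[N:1]1[N:6](C)[CH2:9][CH:4]=[C:3]1CC#N`

The two reactions shown share their class: either one, taken from left to right as drawn, is a 1,3-dipolar cycloaddition of an azomethine imine to an alkyne.

The single change between the two structures is one group on the carbonyl carbon: the trifluoromethyl member has a trifluoromethyl group there, joined through its carbon, and the methoxy member has a methoxy group, joined through its oxygen. On the left-hand side of each reaction stand two molecules. One is the azomethine imine: N6 bears a methyl group and a double bond to the methylene carbon C9, and it carries the positive charge; N1, bonded to N6, carries the negative charge and bears the carbonyl group. The other molecule is the same in both members, an alkyne with a hydrogen on its end carbon C4; its inner carbon C3 bears a methylene group that ends in a cyano group. On the right-hand side of each reaction stands one neutral molecule, with a five-membered ring of N1, N6, C9, C4 and C3. Two bonds form: C9-C4 and N1-C3. C9-N6 drops to a single bond, and C4-C3 drops to a double bond. The two formal charges are gone. The changed group stands on neither of the atoms whose bonds change, and next to neither. On both sides it is attached to the carbonyl carbon, and that carbon is attached to N1: one atom lies between the group and N1.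

Both reaction energies are defined alike: the difference between the separate, relaxed molecules of the two sides, with the left-hand side subtracted; lower means more negative or less positive, and a lower member is named only where the two differ by more than 1.0 kcal/mol; only the medium changes; the reaction energies stay electronic and at B3LYP-D3(BJ)/def2-SVP; in the solvent model no structure is relaxed again: reactants and products stand as optimised in the gas phase.

In the gas phase the reaction energy of the trifluoromethyl member is -63.9 kcal/mol and that of the methoxy member -72.5 kcal/mol; the methoxy member's reaction energy is the lower of the two, by 8.6 kcal/mol.

The trifluoromethyl member has a reaction energy of -60.3 kcal/mol in a conductor-like polarizable continuum model of toluene, the methoxy member one of -68.4 kcal/mol; the methoxy member's reaction energy is the lower of the two, by 8.1 kcal/mol.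

The difference, the methoxy member's reaction energy less the trifluoromethyl member's, is what a formal exchange would cost or give: the methoxy member's reaction forwards together with the trifluoromethyl member's backwards.

Between the gas phase and the conductor-like model of toluene the shifts in reaction energy are +3.6 kcal/mol for the trifluoromethyl member, +4.1 kcal/mol for the methoxy member; with its sign, the difference is -8.6 kcal/mol before and -8.1 kcal/mol after the change, 0.5 kcal/mol apart.

In this class, where 79 pairs of 92 reactions are counted, signs aside, the median is 2.9 kcal/mol for a reaction energy's shift and 0.4 kcal/mol for a difference's change, and 1.0 kcal/mol bounds the change in eight pairs out of ten; a lower member is named in the gas phase in 55 pairs; in the conductor-like model of toluene that member stays lower in 54, gives way in none, and the call is too close in 1; this pair is part of that count.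

Given a further pair from this class, take the difference as it stands in the gas phase and use that value in the conductor-like model of toluene: eight pairs out of ten stay within 1.0 kcal/mol; the lower member stays the lower in 54 of 55 pairs that can be ranked; for a single reaction energy the median shift is 2.9 kcal/mol, two times the difference's 0.4 kcal/mol or more; agreement between the two settings is counted; the accuracy of the continuum model is a separate matter.

This pair: a change of 0.5 kcal/mol in the difference, within the 1.0 kcal/mol that covers eight pairs in ten; the methoxy member stays the lower member, in the gas phase and in the conductor-like model of toluene.

How often such an estimate holds was counted on some computed cases of the class; for further cases it may hold less often.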